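`N#C[C:7]#[N+:8][O-:3].O=C1CCC[CH:1]=[C:9]1Cl`

The bonds change within a ring of five atoms: C7, N8 and O3 of the nitrile oxide `N#C[C:7]#[N+:8][O-:3]`, and C1 and C9 of the chloro enone `O=C1CCC[CH:1]=[C:9]1Cl`. In the first molecule C7 carries a cyano group and is drawn with a triple bond to N8, which bears a formal positive charge; O3, at the other end, bears the formal negative charge. In the second molecule C1 and C9 are the two carbons of the ring double bond. C9 carries the chlorine atom and stands next to the carbonyl carbon, while C1 carries a hydrogen atom and stands next to a methylene group. The product `N#C[C:7]1=[N:8][O:3][C@:9]2(Cl)C(=O)CCC[C@H:1]12` holds a new five-membered ring fused to the six-membered carbocycle. To reach it, two bonds form: C7-C1 is a new bond between two carbons, and O3-C9 is a new bond between oxygen and the chlorine-bearing carbon. Within the ring of reacting atoms, C7-N8 drops to a double bond and C1-C9 drops to a single bond.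

The drawn structures leave several things open. Where on the path does the energy reach its top, and how high is that top? How do the two new bonds stand there? Do they close together or one after the other?

Two conventions are needed for what comes next. As to bond orders, the bond orders are of Wiberg's kind, in the IAO basis. As to energies, barriers are counted from the complex of the two partners; unless something else is named they are given in electronic energy, in the gas phase, at B3LYP-D3(BJ)/def2-SVP.

The place to look at on the reactant side is the top of the energy profile, with attention to the two gaps that must close, the one between the carbons and the one between oxygen and carbon. In the calculation, at 25% of the stretch of the path in which the bonds change the electronic energy at B3LYP-D3(BJ)/def2-SVP in the gas phase is 17.1 kcal/mol above the complex of the two partners, with C7-C1 at 2.14 Å (bond order 0.32), O3-C9 at 2.50 Å (0.15). That point is the saddle point of the path: the transition state lies at 25% of the stretch of the path in which the bonds change. The climb comes out as a barrier in electronic energy above the complex of the two partners at B3LYP-D3(BJ)/def2-SVP in the gas phase that comes to 17.1 kcal/mol. On the same geometries, the second method yields a barrier in electronic energy above the complex of the two partners at ωB97M-V/def2-TZVP//B3LYP-D3(BJ)/def2-SVP in the gas phase that comes to 19.4 kcal/mol.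

What remains to look at is the product end of the path, where the five-membered ring is to be closed at both of its new junctions. There, at 99% of the stretch of the path in which the bonds change the electronic energy at B3LYP-D3(BJ)/def2-SVP in the gas phase is 22.6 kcal/mol below the complex of the two partners, with C7-C1 at 1.52 Å (bond order 0.96), O3-C9 at 1.57 Å (0.83).

The question of sequence is settled by following both bond orders over the whole stretch: along the path O3-C9 lags behind C7-C1.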